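Take `[CH2:6]=[S+:5][O-:2].CO[C:7]#[CH:4]>>CO[C:7]1=[CH:4][O:2][S:5][CH2:6]1` and start with the bonds: C6-C7 forms, O2-C4 forms, C6-S5 drops to a single bond and C7-C4 drops to a double bond. Does any bond break outright? None does: C6 stays on S5, S5 stays on O2, and C4 stays on C7.

So who are the partners? You have `[CH2:6]=[S+:5][O-:2]`, a chain of three heavy atoms, C6, S5 and O2, with a methylene end at C6, a formal plus on S5 and a formal minus on O2. Facing it you have the alkyne `[CH:4]#[C:7]OC`, in which C7 carries the methoxy group and C4 carries a hydrogen.

What joins to what? The methylene end C6 goes to the methoxy-bearing carbon C7, and O2 goes to the hydrogen-bearing carbon C4. Now read the product `CO[C:7]1=[CH:4][O:2][S:5][CH2:6]1` round its ring: C7, C4, O2, S5, C6 and back to C7, which makes five atoms. Both alkyne carbons stand in that ring, and the methoxy group stays outside it, still on C7. C6 is now a methylene between S5 and C7. Sulfur and oxygen each have two single bonds in the product as drawn, and the formal charges on S5 and O2 are gone. Does any hydrogen move? None does: C6 keeps its two, C4 keeps its one, and the methyl group keeps its three. Every atom of both partners ends up in the product.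

That is the whole change as drawn, all in one step. How high is the barrier to it?

No structure was relaxed in a solvent: each number there rests on single points at the gas-phase geometries and is set against the gas phase; energies are electronic, at B3LYP-D3(BJ)/def2-SVP, the barrier counted from the complex of the two partners; 0.5 kcal/mol or less counts as about the same. For this step the calculation gives a barrier of 19.3 kcal/mol in the gas phase. In acetonitrile the conductor-like model raises the barrier by 1.1 kcal/mol and SMD lowers it by 0.5 kcal/mol: the second counts as about the same as in the gas phase. In toluene the conductor-like model raises the barrier by 0.5 kcal/mol and SMD lowers it by 1.0 kcal/mol: the first counts as about the same as in the gas phase. Of the two solvents in the conductor-like model, acetonitrile gives the higher barrier, by 0.6 kcal/mol. The charges are IAO charges. The labelled atoms are C6, S5 and O2 of `[CH2:6]=[S+:5][O-:2]` and C7 and C4 of `[CH:4]#[C:7]OC`; at them C6-C7 and O2-C4 form, C6-S5 drops to a single bond, C7-C4 drops to a double bond, and S5-O2 is drawn single on both sides. At the transition state the labelled atoms bear 0.43 e less charge, signs aside, than at the reactant end of the path. Of every 100 steps computed alike whose labelled atoms bear over 0.10 e less charge, signs aside, at the transition state, acetonitrile in the conductor-like model lowers the barrier in 31, leaves it about the same in 35 and raises it in 34: this step is one of the 34 with the higher barrier; in SMD acetonitrile leaves this step's barrier about the same.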